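One bond has to be made and one broken in `C[C:4](=O)[O:5]/[C:8](C)=[CH:1]\[C:9](c1ccc(Br)cc1)=[O:2]>>C[C:4](=O)[O:2]/[C:9](c1ccc(Br)cc1)=[CH:1]\[C:8](C)=[O:5]`: O2-C4 forms, O5-C4 breaks, and the acetyl group passes from O5 to O2. The reactant is the enol acetate of a diketone that has a methyl group on one of its carbonyl carbons and a para-bromophenyl group on the other. C4 is the carbonyl carbon of the acetyl group; it bears a methyl group and a doubly bonded oxygen, and its single bond to the enol oxygen O5 completes the ester. O5 is attached to C8, which bears a second methyl group and stands in a double bond to C1. C1 carries one hydrogen and links C8 to C9. C9 is the ketone carbon, doubly bonded to O2 and attached directly to the aromatic ring, whose bromine stands para to C9. As the acetyl group moves, O2-C9 drops to a single bond, C9-C1 rises to a double bond, C1-C8 drops to a single bond and C8-O5 rises to a double bond. In the product, O2 is the ester oxygen between C4 and C9, and C8 is the carbonyl carbon of a methyl ketone with O5 as its oxygen.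

For this reaction's class there is a card (a summary in numbers, counted over reactions of one class), made from 31 reactions that we computed ourselves; as drawn, each is a 1,5-shift of an acyl group between the two oxygens of an enol ester of a 1,3-dicarbonyl compound; they all start from an enol ester formed at the acetyl group of a 1,3-diketone or the formyl group of a 3-oxoaldehyde with an aryl or hetaryl group on the ketone carbon or on the shifting acyl carbon; each holds 13 to 16 non-hydrogen atoms in all. At ωB97M-V/def2-TZVP//B3LYP-D3(BJ)/def2-SVP in the gas phase, all energies are electronic; a barrier counts from the minimum at the reactant end of the path. The barriers on the card centre on a median of 14.0 kcal/mol and, for eight of ten, stay between 11.5 kcal/mol and 16.0 kcal/mol. Estimating each member by the median of all the others gives a mean absolute error of 1.4 kcal/mol, and 55% of the members come out within two kcal/mol. For this reaction the estimate, the median of the other members, is 14.1 kcal/mol. This reaction's barrier from the calculation itself is 13.8 kcal/mol. Of the card's barriers eight in ten fill a range, and this one lies inside it. The estimate missed by 0.3 kcal/mol, too high; that is smaller than the card's mean error of 1.4 kcal/mol. At the saddle point, O2-C4: between 1.67 Å and 1.75 Å in eight of ten of the card's reactions, 1.73 Å by the card's estimate, 1.74 Å in the calculation; O5-C4: between 1.68 Å and 1.76 Å in eight of ten of the card's reactions, 1.73 Å by the card's estimate, 1.74 Å in the calculation.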